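How high is the barrier that stands between the two sides of `CC(C)[CH2:2][C:8][O:7]C>>CC(C)/[CH:2]=[CH:8]/[O:7]C`?

The step drawn here, read from left to right, is a 1,2-shift of hydrogen in a singlet carbene.

What do the drawn structures show? On the left, C8 has two neighbours, C2 and the methoxy oxygen O7. C2 bears an isopropyl group, a hydrogen that stays in place, and H2, the hydrogen that moves. On the right, C8 bears the former H2 as well as O7, while C2 keeps the isopropyl group and its other hydrogen.

Which bonds have to change? H2-C8 forms and H2-C2 breaks. C2-C8 rises to a double bond. O7-C8 is drawn single on both sides, and neither the isopropyl group nor the methyl on O7 has a bond that changes in the drawing. The drawing gives no lengths and no energies, so the questions that remain go to the calculation.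

Where does H2 stand on its way across? The reactant has an H2-C2 distance of 1.11 Å at the reactant end of the path, and the product has an H2-C8 distance of 1.09 Å at the product end of the path. The optimised transition state has lengths of 1.31 Å for H2-C8 and 1.34 Å for H2-C2 at the transition state, together with a single imaginary frequency of 1365i cm-1.

Which motion carries the hydrogen across in that mode? Here H2-C8 makes up 35% of the stretching of the two forming and breaking bonds in the imaginary mode, and H2-C2 makes up 65% of the stretching of the two forming and breaking bonds in the imaginary mode.

Does the path pause anywhere on the way? The path has a single stage.

Bond orders are Wiberg bond orders in the IAO basis and charges are IAO charges, at B3LYP-D3(BJ)/def2-SVP. How far have the bonds to H2 come at the saddle point? The structure shows an H2-C8 bond order of 0.47 at the transition state and an H2-C2 bond order of 0.44. In terms of progress, H2-C8 has covered 49% of the way to its product bond order, and H2-C2 has covered 52% of the way to its product bond order. Where, then, does the saddle point lie between the two ends? The two forming and breaking bonds have made 51% of their change in bond order on average, and the transition state is central.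

What happens meanwhile to the two bonds between heavy atoms at C8? The same structure has a C2-C8 bond order of 1.44 at the transition state and an O7-C8 bond order of 1.19.

Does charge travel with the hydrogen, and which carbon gains electrons? The moving atom carries 0.13 e on H2 at the reactant end of the path and 0.22 e on H2 at the transition state. The carbon it leaves shows -0.27 e on C2 at the reactant end of the path and -0.17 e on C2 at the transition state. The carbon it reaches shows -0.01 e on C8 at the reactant end of the path and -0.11 e on C8 at the transition state.

Now for the height asked about at the start. Unless something else is named, an energy here is an electronic energy at ωB97M-V/def2-TZVP on geometries from B3LYP-D3(BJ)/def2-SVP in the gas phase, and a barrier is counted from the minimum at the reactant end of the path. The climb comes out as a barrier in electronic energy above the minimum at the reactant end of the path at ωB97M-V/def2-TZVP//B3LYP-D3(BJ)/def2-SVP in the gas phase that comes to 21.5 kcal/mol.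

Where does the step end? The path closes with a reaction energy of -46.6 kcal/mol in electronic energy between the minima at the two ends of the path at ωB97M-V/def2-TZVP//B3LYP-D3(BJ)/def2-SVP in the gas phase.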